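When a single step has to break two bonds and make one, how high is its barrier?

The step as drawn is `[O:7]=[C:4]([O:8][C:6](C)(C)[CH3:5])N[C@@H]([C@H](C(=O)N)C)c1nc2c(cc(cc2)C(C)(C)C)[nH]1>>CC(c1cc2[nH]c([C@H]([C@@H](C)C(N)=O)N[C:4](=[O:8])[OH:7])nc2cc1)(C)C.[CH2:5]=[C:6](C)C`.

The drawing shows a loss of isobutene from a tert-butyl carbamate.

Take the left side of the drawing. C4 is the carbamate carbon, and it bears the nitrogen, the doubly bonded O7 and the singly bonded O8. O8 is joined to C6, the central carbon of a tert-butyl group. C5 is one of the three methyl carbons on C6, and H5 is one of the hydrogens on C5. The nitrogen sits on a carbon that carries a benzimidazole ring and a side chain with a primary amide. That ring has a second tert-butyl group of its own.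

On the right side of the drawing, the former H5 sits on O7, and the two products are a carbamic acid and isobutene. O7-H5 forms, O8-C6 breaks, and C5-H5 breaks. Alongside these, C4-O7 turns into a single bond, C4-O8 rises to a double bond, and C6-C5 becomes double.

What has to be known, then? How long are the two breaking bonds at the transition state, and how long is the forming one? Does H5 stand nearer to C5 or to O7?

Two lengths give the baseline: O8-C6 at 1.46 Å at the path's reactant end and C5-H5 at 1.09 Å at the path's reactant end. Against these, the computation finds O7-H5 of length 1.38 Å and O8-C6 at 2.20 Å and C5-H5 at 1.27 Å at the transition state. For the new bond the other reference is O7-H5 at 0.98 Å at the path's end.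

A length by itself leaves a question open: how much of each bond remains? Here, GFN2-xTB provided the bond orders, of Wiberg's kind. For the two breaking bonds the computed structure has an O8-C6 bond order of 0.19 at the saddle point and a C5-H5 bond order of 0.52. The forming bond shows an O7-H5 bond order of 0.30.

What about the three bonds drawn with a change of order? At C4 the calculation gives a C4-O7 bond order of 1.28 alongside a C4-O8 bond order of 1.44. On the alkene side the computed structure has a C6-C5 bond order of 1.37.

What does all of this cost? For that question, energies are gas-phase free energy (low modes after Grimme, at 298 K and 1 atm), counted from the minimum on the reactant side. The source of energies and geometries is OrbMol v2, which is a neural network potential. The potential was trained to match ωB97M-V in def2-TZVPD. A small network taught on like steps at the potential's target DFT level corrected each electronic energy. The calculation gives a barrier of 37.9 kcal/mol. One initial conformer lies behind the barrier.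

And where do the products lie? The two products carry a reaction energy of 11.4 kcal/mol from the first minimum to the last, with the products still together as one complex. A hydrogen bond that is not drawn joins a hydrogen on nitrogen to O7 at all three points. The thermal terms were taken from the uncorrected potential.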